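The ring of `C1C[N+:9]([O-:8])=[CH:2]C1` has five atoms, with O8 on N9 and a double bond from N9 to C2. The alkene `C[C:6](C)=[CH:1]C(F)(F)F` carries two methyl groups on C6 and a trifluoromethyl group on C1. The alkene of the second reaction, `C[C:6](C)=[CH:1]CC#N`, carries the same two methyl groups on C6 and a cyanomethyl group on C1, where a methylene stands between C1 and the cyano group.

Which bonds change? Both reactions join the same atoms, as `C1C[N+:9]([O-:8])=[CH:2]C1.C[C:6](C)=[CH:1]C(F)(F)F>>C[C:6]1(C)[O:8][N:9]2CCC[C@H:2]2[C@@H:1]1C(F)(F)F` draws it for the trifluoromethyl member and `C1C[N+:9]([O-:8])=[CH:2]C1.C[C:6](C)=[CH:1]CC#N>>C[C:6]1(C)[O:8][N:9]2CCC[C@H:2]2[C@@H:1]1CC#N` for the cyanomethyl member. C2-C1 forms and O8-C6 forms, which closes a second ring of five atoms onto the first. C2-N9 drops to a single bond, and C1-C6 drops to a single bond. The one group that differs sits directly on C1, an atom that takes on a new bond.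

What should this group do to the barrier? The forecaster reasoned that a nitrone would react better as the alkene became poorer in electrons. It argued that a trifluoromethyl group on C1 would withdraw electron density strongly by induction. It expected the cyano function to act more weakly across the insulating methylene. The forecaster concluded that the trifluoromethyl member would have the lower barrier, and it guessed a size for the gap. What follows is electronic energy at ωB97M-V/def2-TZVP on geometries from B3LYP-D3(BJ)/def2-SVP in the gas phase, with each barrier counted from the separated molecules, wherever nothing else is named. On the ordering of the two members, the blind forecast that the trifluoromethyl member would have the lower barrier holds: the barrier in electronic energy above the separated molecules at ωB97M-V/def2-TZVP//B3LYP-D3(BJ)/def2-SVP in the gas phase for the trifluoromethyl member, 8.8 kcal/mol, is lower than that for the cyanomethyl member, 11.2 kcal/mol. Going from one member to the other, the barrier in electronic energy above the separated molecules at ωB97M-V/def2-TZVP//B3LYP-D3(BJ)/def2-SVP in the gas phase of the cyanomethyl member lies 2.4 kcal/mol above that of the trifluoromethyl member. As for the size of this gap, the blind forecast of 2.0 kcal/mol for the gap by which the trifluoromethyl member would lie below the other, both barriers taken in electronic energy above the separated molecules at ωB97M-V/def2-TZVP//B3LYP-D3(BJ)/def2-SVP in the gas phase, came out 0.4 kcal/mol too small, which counts as a hit.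

How far have the two new bonds come at each transition state? Charges are IAO charges and bond orders are Wiberg bond orders in the IAO basis, at B3LYP-D3(BJ)/def2-SVP. The bond at C1 is the one to ask about, and its partner O8-C6 goes with it: O8-C6 and C2-C1 are about equally far along at the transition state of the trifluoromethyl member, and C2-C1 and O8-C6 are about equally far along at the transition state of the cyanomethyl member. On the position along the path, the transition state is early in both members. A look across the two members adds that the two members are about the same in the mean share of their change in bond order that the two forming bonds have made, the charge on C2, the charge on O8 and the synchronicity, all at the transition state.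

What differs between the two transition states? The charges on the two alkene carbons remain to be compared. On the carbon that bears the group, the charge on C1 at the transition state of the trifluoromethyl member, -0.28 e, is more negative than that at the transition state of the cyanomethyl member, -0.20 e. The carbon with the two methyl groups comes next: the charge on C6 at the transition state of the cyanomethyl member, 0.10 e, is more negative than that at the transition state of the trifluoromethyl member, 0.13 e.

Where does each step end? Both end in the ring-closed product. The reaction energy in electronic energy between the separate, relaxed molecules of the two sides at ωB97M-V/def2-TZVP//B3LYP-D3(BJ)/def2-SVP in the gas phase for the trifluoromethyl member, -36.8 kcal/mol, and that for the cyanomethyl member, -36.9 kcal/mol, are about the same.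

One question remains: what does the level that supplied the geometries give for the two barriers? The barrier in electronic energy above the separated molecules at B3LYP-D3(BJ)/def2-SVP in the gas phase for the trifluoromethyl member, 3.0 kcal/mol, is lower than that for the cyanomethyl member, 5.9 kcal/mol.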